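In `[CH:7]#[N+:4][CH2-:8].C1COC([C:1]#[CH:5])O1>>C1COC([C:1]2=[CH:5][CH2:8][N:4]=[CH:7]2)O1`, the ylide `[CH:7]#[N+:4][CH2-:8]` has two carbon ends, both joined to N4, which carries the formal positive charge. C7 bears one hydrogen and a triple bond to N4, and C8 is a methylene end with the formal negative charge. In the alkyne `[CH:5]#[C:1]C1OCCO1`, C5 is the terminal carbon and bears one hydrogen, while C1 bears a dioxolane ring, attached through the ring carbon that stands between the two oxygens.

The step drawn here, read from left to right, is a 1,3-dipolar cycloaddition of a nitrile ylide to an alkyne.

Two bonds form: C7-C1 joins the hydrogen-bearing end of the ylide to the alkyne carbon with the dioxolane ring, and C8-C5 joins the methylene end to the terminal alkyne carbon. The product `[CH:7]1=[N:4][CH2:8][CH:5]=[C:1]1C1OCCO1` holds a new five-membered ring and carries no formal charges. In that ring, C1-C5 is a double bond where the alkyne had a triple bond, the carbon-nitrogen triple bond of the ylide is now a double bond, and C8 is a methylene group between C5 and N4.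

Barriers from the complex of the two partners, in electronic energy, in the gas phase, on geometries optimised at B3LYP-D3(BJ)/def2-SVP. +0.1 kcal/mol: by so much this step's barrier moves from B3LYP-D3(BJ)/def2-SVP, 8.7 kcal/mol, to B3LYP-D3(BJ)/def2-TZVP, 8.8 kcal/mol. Its class, 42 steps computed alike, has a median of +0.4 kcal/mol for that change, with eight of ten from -0.2 kcal/mol to +0.6 kcal/mol: this step lies inside that span. The class's median move is small, +0.4 kcal/mol, so it is the allowance that counts; for a next step of this class computed alike, add the class's median to its barrier at B3LYP-D3(BJ)/def2-SVP and allow 0.6 kcal/mol either way for the barrier at B3LYP-D3(BJ)/def2-TZVP: it held in eight of ten or more of these steps. Left as it stands, this step's 8.7 kcal/mol at B3LYP-D3(BJ)/def2-SVP lies 0.1 kcal/mol from its barrier at B3LYP-D3(BJ)/def2-TZVP; once the median is added the distance is 0.3 kcal/mol (the sum: 9.1 kcal/mol): within the allowance; for this one step adding the median widens the miss. This step is itself among the 42 steps counted.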